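`Cn1c[c:2]([C:3]([NH:4][c:6]2c(C#N)c3c([s:1]2)CN(C(=O)Nc2ccc(Br)cc2)CC3)=[O:7])cn1`

The bond C3-N4 is the part that moves in this molecule: `Cn1c[c:2]([C:3]([NH:4][c:6]2c(C#N)c3c([s:1]2)CN(C(=O)Nc2ccc(Br)cc2)CC3)=[O:7])cn1`. On one end of that bond, C3 carries O7 and the pyrazole ring, attached through C2. On the other end, N4 carries H4 and C6 of the thiophene ring, and C6 lies between S1 and the ring carbon bearing the cyano group. The motion is a turn around the bond from carbon to nitrogen in an N-aryl amide. The ring fused to the thiophene holds a urea that ends in a bromophenyl group. OrbMol v2 (a neural network potential) produced the coordinates and energies.

The forecaster worked from the drawing, the kind of step and a note on the starting form, and had no number. It pictured the start with C6 on the side of O7 and the thiophene ring lying in the amide plane, with O7 near S1 in a contact that deepened that minimum. Turning about C3-N4 broke the overlap between the lone pair on N4 and the carbonyl, but it judged this loss cheaper than in a simple alkyl amide, because the electron-poor thiophene ring also drew on that lone pair and the electron-rich pyrazole fed the carbonyl. Against that saving it set the cost of giving up the contact between S1 and O7 and the conjugation of the thienyl ring. For the end state it placed H4 beside O7 and pushed the thiophene ring toward the pyrazole, where the two rings clashed and one had to twist, with the contact gone, the amide dipoles worse arranged and the cyano group offering little in return. At the saddle it took the axis to lose its partial double-bond character as N4 pyramidalised, and it stretched the bond accordingly.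

A full answer takes the geometry first and the energies after it. Which atom faces O7 along the path? The side of O7 is held by C6 at the outset and by H4 at the finish. The torsion O7-C3-N4-H4 reads 70° at the top, against about 180° at the outset and about 5° at the finish, and at the top the torsion angle O7-C3-N4-C6 comes to -64°; it is about 0° at the outset and about -165° at the finish. At the top C6 and H4 straddle the carbonyl plane and lean toward O7. Only one of the two paths over the top was followed. How does the axis respond? At the outset C3-N4 is 1.38 Å, at the top 1.46 Å, at the finish 1.39 Å. For the axis at the saddle point the guess stood at 1.43 Å, 0.03 Å too short. What happens at N4? The total of the bond angles around N4 reads about 345° at the top, against 360° at the outset and 359° at the finish. A turn about N4-C6 comes with the motion, and the departure from flat about N4-C6 is about 0° at the outset, about 35° at the top and about 65° at the finish. What of the bonds on the carbonyl side? C3-O7 runs from 1.22 Å through 1.20 Å at the top to 1.21 Å, and C3-C2 is 1.47 Å at the outset, 1.45 Å at the top and 1.47 Å at the finish.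

What does the crossing cost? Barriers count from the starting form, as gas-phase electronic energy, unless said otherwise. The rotation meets a 16.0 kcal/mol barrier in electronic energy. The path began from a single starting conformer. The guess for the barrier in electronic energy, 15.5 kcal/mol, proved 0.5 kcal/mol too low. OrbMol v2 stands in for ωB97M-V/def2-TZVPD. The crossing carries a barrier of 15.7 kcal/mol in free energy (298 K, one atmosphere, low modes treated after Grimme). Where does the path end in energy? The second minimum sits 7.1 kcal/mol above the first in electronic energy, and the free energy of the step at 298 K comes to 6.8 kcal/mol. That leaves 8.9 kcal/mol in electronic energy for the reverse step. The guess of 5.0 kcal/mol for end minus start in electronic energy ended up 2.1 kcal/mol too low.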